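`C[C:7]#[C:4]O.N[CH:3]=[O:2]`

Question: what does replacing the hydrogen on C3 by a hydroxy group do to the barrier of this four-membered ring closure, and what differs at the two saddle points?

Begin with the structures as drawn. In both members the alkyne partner is `C[C:7]#[C:4]O`, with a methyl group on C7 and a hydroxy group on C4. The other partner is `N[CH:3]=[O:2]` in the hydrogen member and `N[C:3](O)=[O:2]` in the hydroxy member. C3 bears an amino group in both, and is doubly bonded to O2. The one change sits directly on C3, an atom that takes up a new bond. Between reactants and product C4-C3 forms and C7-O2 forms, so a ring of four atoms closes. In the product C3-O2 drops to a single bond, and C4-C7 is drawn as a double bond where the reactant has a triple bond. The products are `CC1=C(O)[C@H](N)O1` and `CC1=C(O)[C@](N)(O)O1`.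

From the structures alone, the forecaster reasoned that the hydroxy group on C4 makes C4 the carbon that reaches for C3, a mistaken premise, since that group makes the far carbon, C7, the nucleophilic end of the alkyne. It reasoned that the barrier would depend on how readily C3 accepts the incoming carbon and becomes tetrahedral. In the hydrogen member only the amino group was thought to donate into the carbonyl group. In the hydroxy member a second donor should stabilise the reactant, and that stabilisation would be given up as the carbonyl pi bond opens. The forecaster thought that a C3 with four substituents other than hydrogen would add further cost in the small ring. The hydrogen member was expected to have the lower barrier, by a moderate margin.

For the energies, the level is B3LYP-D3/TZVP in the gas phase and the energies are given in electronic energy, unless something else is named; a barrier is counted from the separate reactants, each as the data set optimised it on its own. The energies are the RGD1 data set's own, at B3LYP-D3/TZVP; the set assigned each saddle point to its reaction with a trained classifier and reports no path followed from any of them at a DFT level; bond orders and charges are ours, at B3LYP-D3(BJ)/def2-SVP on the data set's geometries. On the two barriers: the blind forecast that the hydrogen member would have the lower barrier does not hold: the barrier in electronic energy at B3LYP-D3/TZVP in the gas phase (above the separate reactants, each as the data set optimised it on its own) for the hydrogen member, 53.6 kcal/mol, is higher than that for the hydroxy member, 49.3 kcal/mol. The calculation gives the difference directly: the barrier in electronic energy at B3LYP-D3/TZVP in the gas phase (above the separate reactants, each as the data set optimised it on its own) of the hydroxy member lies 4.3 kcal/mol below that of the hydrogen member. On the size of the gap: the blind forecast of 5.0 kcal/mol for the gap by which the hydrogen member would lie below the other, both barriers taken in electronic energy at B3LYP-D3/TZVP in the gas phase (above the separate reactants, each as the data set optimised it on its own), came out 9.3 kcal/mol too large.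

Now the two transition states, taken bond by bond. On the terms used, by bond order is meant the Wiberg bond order in the IAO basis, by charge the IAO charge, at B3LYP-D3(BJ)/def2-SVP on the data set's geometries. The changed group stands on C3. The bond to ask about next is C4-C3, and the calculation finds that C4-C3 at the transition state of the hydrogen member, 1.68 Å, is shorter than that bond at the transition state of the hydroxy member, 1.75 Å. For the other new bond, C7-O2 at the transition state of the hydrogen member, 2.29 Å, is longer than that bond at the transition state of the hydroxy member, 2.20 Å. Within each member the two new bonds can be set side by side: at the transition state of the hydrogen member, C4-C3 is further along than C7-O2, and at the transition state of the hydroxy member, C7-O2 is less advanced than C4-C3. On the position of each saddle point, the transition state of the hydrogen member is central, while the transition state of the hydroxy member is early.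

The charges on the reacting atoms come next. On the substituted carbon, the charge on C3 at the transition state of the hydroxy member, 0.58 e, is more positive than that at the transition state of the hydrogen member, 0.28 e. On its oxygen neighbour, the charge on O2 at the transition state of the hydrogen member, -0.65 e, is more positive than that at the transition state of the hydroxy member, -0.69 e. On the alkyne carbon that bonds to oxygen, the charge on C7 at the transition state of the hydrogen member, 0.14 e, and that at the transition state of the hydroxy member, 0.14 e, are about the same. For the product side, the calculation gives that the reaction energy in electronic energy at B3LYP-D3/TZVP in the gas phase (between the molecules of the two sides, each as the data set optimised it on its own) for the hydrogen member, -5.1 kcal/mol, is lower than that for the hydroxy member, -1.9 kcal/mol.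

Which C4-C3 distance at the transition state goes with the lower barrier in this pair? In this pair the lower barrier in electronic energy at B3LYP-D3/TZVP in the gas phase goes with the longer C4-C3 distance at the transition state.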